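`COc1ccc([C:1](CCC(C)C)=[O:7])cc1O[C@H]1CCOC1.[MnH:3]<-1<-2(<-[C-]#[O+])(<-[NH:8](CC[P:6]1(C(C)C)C(C)C)CC[P:4]2(C(C)C)C(C)C)<-[C-]#[O+]`

The organic partner is an aryl ketone. Its carbonyl carbon C1 is bonded to O7, to an isopentyl chain and to a benzene ring, and that ring bears a methoxy group and, on the neighbouring carbon, an oxygen leading to a tetrahydrofuran ring. The drawing binds this ketone to the metal by no bond at all; it is written as a separate molecule beside the manganese hydride. The step, from ketone and manganese hydride to alkoxide and cationic manganese complex, is `COc1ccc([C:1](CCC(C)C)=[O:7])cc1O[C@H]1CCOC1.[MnH:3]<-1<-2(<-[C-]#[O+])(<-[NH:8](CC[P:6]1(C(C)C)C(C)C)CC[P:4]2(C(C)C)C(C)C)<-[C-]#[O+]>>COc1ccc([C@@H:1](CCC(C)C)[O-:7])cc1O[C@H]1CCOC1.[Mn+:3]<-1<-2(<-[P:4](C(C)C)(CC[NH:8]1CC[P:6]2(C(C)C)C(C)C)C(C)C)(<-[C-]#[O+])<-[C-]#[O+]`.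

The step is the shift of a hydride from a pincer complex of manganese to a carbonyl group, as far as the ion pair. The two drawn molecules lie together as one complex at the start. The source of geometries and energies is a neural network potential, OrbMol v2. Arrows in the drawing mark ligands that give both electrons of the bond. At the start Mn3 holds two carbon monoxide ligands and an amine pincer with two diisopropylphosphino arms. Mn3 also carries the hydride H3, and N8 carries H8. By the drawing, C1-H3 forms, and Mn3-H3 breaks. At the end C1 is a stereocentre bearing the former H3, O7 holds a negative charge, and Mn3 holds a positive one.

What becomes of the link between H3 and Mn3 once C1-H3 has formed? Though it is not drawn, at the end H3 is still held by Mn3 as well. What holds the charged O7 at the end? The step ends at an ion pair, in which O7 is held by H8 on N8. Which spin state does the complex take? The complex was computed as a singlet at all three points.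

What can be said of the shape in the reactant form and in the product form? No bond lengths are given for the start and the end, as too few were checked. How far has H3 travelled at the saddle point? C1-H3 is 1.64 Å in the transition state, and Mn3-H3 is 1.75 Å at the transition state. What path does it take between the metal and the carbon? The angle Mn3-H3-C1 is 151° in the transition state. Has O7 begun to reach for the amine hydrogen? At the saddle point O7···H8 stands at 1.77 Å, and N8-H8 is 1.03 Å at the saddle. What has become of the carbonyl group? O7-C1 stands at 1.25 Å at the transition state. How does the pincer sit on the metal? Mn3-N8 stands at 2.13 Å at the saddle, and at the transition state Mn3-P6 is 2.31 Å. Mn3-P4 reads 2.29 Å at the transition state.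

OrbMol v2 aims to copy ωB97M-V/def2-TZVPD, and a small network trained at this level on like steps corrected its electronic energies. What does the energy profile then read? The zero is the starting form, with gas-phase electronic energy. This step has an activation barrier of 12.1 kcal/mol. A single arrangement and conformer of the partners was followed, and a lower one may exist. The second minimum sits 7.4 kcal/mol above the first. From the ion pair, H3 faces a return barrier of 4.7 kcal/mol. Electronic energies contain no zero-point energy, while a hydrogen moves in this step.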